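What can be read off `CS(=O)(=O)/[CH:1]=[CH:7]/COC/[CH:9]=[CH:8]/[CH:4]=[CH2:3]` before any energy is known? C1 carries the methylsulfonyl group and is doubly bonded to C7. From C7 a chain of methylene, ether oxygen and methylene runs to C9, the inner end of a diene whose free end is the methylene carbon C3. In the product `CS(=O)(=O)[C@@H:1]1[CH2:3][CH:4]=[CH:8][C@@H:9]2COC[C@H:7]21` the bonds C3-C1 and C9-C7 are new bonds. C4-C8 rises to a double bond. C3-C4, C8-C9 and C1-C7 each drop to a single bond. A six-membered carbon ring and a five-membered ring holding the oxygen share one edge in the drawn product, and the path asked about is the trans one.

How high should the climb be? The forecaster reasoned that the sulfonyl group pulls electron density from the alkene and that this should bring the barrier down. It expected the trans arrangement to stretch the tether and to cost some extra energy. It also reasoned that folding the extended chain would add to the climb. The product was expected to lie below the reactant, since two pi bonds would be traded for two sigma bonds.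

A number means nothing until its convention is fixed: what follows is electronic energy at ωB97M-V/def2-TZVP on geometries from B3LYP-D3(BJ)/def2-SVP in the gas phase wherever nothing else is named, with each barrier counted from the reactant at its lowest located minimum. For this saddle point the calculation finds a barrier of 23.3 kcal/mol in electronic energy above the reactant at its lowest located minimum at ωB97M-V/def2-TZVP//B3LYP-D3(BJ)/def2-SVP in the gas phase. The blind forecast of 23.0 kcal/mol for the barrier in electronic energy above the reactant at its lowest located minimum at ωB97M-V/def2-TZVP//B3LYP-D3(BJ)/def2-SVP in the gas phase came out 0.3 kcal/mol too low, which counts as a hit. On the energy of the product side, the blind forecast of -33.0 kcal/mol for the reaction energy in electronic energy between the separate, relaxed molecules of the two sides at ωB97M-V/def2-TZVP//B3LYP-D3(BJ)/def2-SVP in the gas phase came out 4.4 kcal/mol too high.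

Which other numbers describe the same saddle point? Vibrations come in at once: going from electronic energy to electronic energy with zero-point energy at B3LYP-D3(BJ)/def2-SVP in the gas phase raises the barrier, counted from the reactant at its lowest located minimum, by 1.1 kcal/mol. With thermal terms, going from electronic energy to enthalpy at B3LYP-D3(BJ)/def2-SVP in the gas phase moves the barrier, counted from the reactant at its lowest located minimum, by 0.3 kcal/mol, which counts as about the same. The free energy of activation is the difference in free energy between saddle point and reactant, the quantity that enters a rate expression. In its harmonic form the result is a barrier of 28.1 kcal/mol in free energy (harmonic, 1 atm) above the reactant at its lowest located minimum at ωB97M-V/def2-TZVP//B3LYP-D3(BJ)/def2-SVP in the gas phase. What remains to be asked is how the softest vibrations are handled, and the answer is a barrier of 26.8 kcal/mol in free energy (low modes after Grimme, 1 atm) above the reactant at its lowest located minimum at ωB97M-V/def2-TZVP//B3LYP-D3(BJ)/def2-SVP in the gas phase.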